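The starting molecule `C[c:8]1[n:6][n:2][n:4](C(F)(F)F)[n:7]1` is a five-membered ring. Its carbon C8 bears a methyl group and N4 bears a trifluoromethyl group, N7 stands between these two substituted atoms, and N2 and N6 carry no substituent. As drawn, the step is `C[c:8]1[n:6][n:2][n:4](C(F)(F)F)[n:7]1>>C[C:8]#[N+:7][N-:4]C(F)(F)F.[N:6]#[N:2]`. As drawn, from left to right, this step is a loss of dinitrogen from a 2,5-disubstituted tetrazole to a nitrile imine. C8-N6 breaks and N4-N2 breaks, so N2 and N6 leave as dinitrogen, while C8, N7 and N4 remain as an open chain. In the drawn product, C8 and N7 are joined by a triple bond, N7 has a formal positive charge and N4 a formal negative one.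

The forecaster reasoned that the ring must surrender its delocalization at the saddle point. It also reasoned that the triple bond of dinitrogen would be only partly formed there. The methyl group should slightly help C8, and the trifluoromethyl group should help N4 accommodate negative charge. The forecaster judged that these two effects would roughly cancel against the lost delocalization. For the overall energy, the forecaster reasoned that the formation of dinitrogen would be set against a reactive dipole and the lost ring delocalization. It expected the step to be uphill in electronic energy, with some inductive relief from the trifluoromethyl group.

Energies are given in electronic energy at ωB97M-V/def2-TZVP//B3LYP-D3(BJ)/def2-SVP in the gas phase, unless something else is named, and a barrier is counted from the reactant at its lowest located minimum. The calculation gives a barrier in electronic energy above the reactant at its lowest located minimum at ωB97M-V/def2-TZVP//B3LYP-D3(BJ)/def2-SVP in the gas phase that comes to 36.8 kcal/mol. The blind forecast of 42.0 kcal/mol for the barrier in electronic energy above the reactant at its lowest located minimum at ωB97M-V/def2-TZVP//B3LYP-D3(BJ)/def2-SVP in the gas phase was 5.2 kcal/mol too high.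

Other kinds of energy can be quoted for the same saddle point. Zero-point energy brings in a barrier in electronic energy with zero-point energy above the reactant at its lowest located minimum at ωB97M-V/def2-TZVP//B3LYP-D3(BJ)/def2-SVP in the gas phase that comes to 33.6 kcal/mol. The enthalpy counterpart is a barrier in enthalpy above the reactant at its lowest located minimum at ωB97M-V/def2-TZVP//B3LYP-D3(BJ)/def2-SVP in the gas phase that comes to 34.2 kcal/mol. The next entry is a barrier in free energy (harmonic, 1 atm) above the reactant at its lowest located minimum at ωB97M-V/def2-TZVP//B3LYP-D3(BJ)/def2-SVP in the gas phase that comes to 33.8 kcal/mol. Treating the low modes separately leads to a barrier in free energy (low modes after Grimme, 1 atm) above the reactant at its lowest located minimum at ωB97M-V/def2-TZVP//B3LYP-D3(BJ)/def2-SVP in the gas phase that comes to 33.4 kcal/mol. The standard state of a free energy for a dissolved species is the reference concentration at which that free energy is quoted, conventionally on a molar scale and not a gas pressure. On that scale, the harmonic treatment returns a barrier in free energy (harmonic, 1 M) above the reactant at its lowest located minimum at ωB97M-V/def2-TZVP//B3LYP-D3(BJ)/def2-SVP in the gas phase that comes to 33.8 kcal/mol. The low-mode treatment returns a barrier in free energy (low modes after Grimme, 1 M) above the reactant at its lowest located minimum at ωB97M-V/def2-TZVP//B3LYP-D3(BJ)/def2-SVP in the gas phase that comes to 33.4 kcal/mol.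

The geometries can stay fixed while the method changes. With the saddle point and the minima on both sides kept as optimised at B3LYP-D3(BJ)/def2-SVP, the barrier in electronic energy above the reactant at its lowest located minimum in the gas phase comes to 31.4 kcal/mol at B3LYP-D3(BJ)/def2-SVP, 31.3 kcal/mol at B3LYP/6-31G(d), 27.1 kcal/mol at B3LYP-D3(BJ)/def2-TZVP, 35.9 kcal/mol at ωB97X-D/6-311+G(d,p) and 36.8 kcal/mol at ωB97M-V/def2-TZVP. Taken against the level of the geometry, in electronic energy in the gas phase, the change from B3LYP-D3(BJ)/def2-SVP to B3LYP/6-31G(d)//B3LYP-D3(BJ)/def2-SVP moves the barrier, counted from the reactant at its lowest located minimum, by 0.1 kcal/mol, which counts as about the same. Next, in electronic energy in the gas phase, the change from B3LYP-D3(BJ)/def2-SVP to B3LYP-D3(BJ)/def2-TZVP//B3LYP-D3(BJ)/def2-SVP lowers the barrier, counted from the reactant at its lowest located minimum, by 4.3 kcal/mol. Finally, in electronic energy in the gas phase, the change from B3LYP-D3(BJ)/def2-SVP to ωB97X-D/6-311+G(d,p)//B3LYP-D3(BJ)/def2-SVP raises the barrier, counted from the reactant at its lowest located minimum, by 4.5 kcal/mol.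

The step also has a thermodynamic end point to report. The path closes with a reaction energy in electronic energy between the minima at the two ends of the path at ωB97M-V/def2-TZVP//B3LYP-D3(BJ)/def2-SVP in the gas phase that comes to 6.8 kcal/mol. The geometry's own level has a reaction energy in electronic energy between the minima at the two ends of the path at B3LYP-D3(BJ)/def2-SVP in the gas phase that comes to 7.4 kcal/mol. The products stand at a reaction energy in electronic energy between the separate, relaxed molecules of the two sides at ωB97M-V/def2-TZVP//B3LYP-D3(BJ)/def2-SVP in the gas phase that comes to 8.6 kcal/mol. The blind forecast of 12.0 kcal/mol for the reaction energy in electronic energy between the separate, relaxed molecules of the two sides at ωB97M-V/def2-TZVP//B3LYP-D3(BJ)/def2-SVP in the gas phase was 3.4 kcal/mol too high.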